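`c1coc([C:12]2=[CH:5][CH2:3][CH2:8][CH:6]=[CH:1]2)c1.[CH2:13]=[CH2:2]`

A furan ring sits on C12 of the six-membered ring in `[CH:6]1=[CH:1][C:12](c2ccco2)=[CH:5][CH2:3][CH2:8]1`, bonded through the furan carbon next to its oxygen. C12 is joined to C5 and to C1, and C5 is joined to C3. C3 and C8 are neighbouring methylene groups, the two saturated atoms of the ring, and each has a ring carbon of a double bond beside it: C5 at C3, C6 at C8. The furan ring stands two bonds from C3 and three bonds from C8. The partner `[CH2:13]=[CH2:2]` bears only hydrogens on C13 and C2. All the species are neutral as drawn.

The reaction as drawn is `c1coc([C:12]2=[CH:5][CH2:3][CH2:8][CH:6]=[CH:1]2)c1.[CH2:13]=[CH2:2]>>c1coc(-[c:12]2[cH:1][cH:6][cH:8][cH:3][cH:5]2)c1.[CH3:13][CH3:2]`.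

As drawn, from left to right, this step is a transfer of two hydrogens from a dihydroarene to an alkene, drawn as one step.

Which bonds to hydrogen change? The C3-H3 bond breaks, and the C8-H8 bond breaks. H3 passes to C13, where the H3-C13 bond forms. H8 passes to C2, where the H8-C2 bond forms. Each methylene group of the ring keeps one hydrogen.

Which bonds between carbons change? In the partner, C13-C2 drops to a single bond. In the ring, C3-C8 gains double-bond character, C3-C5 gains double-bond character, and C8-C6 gains double-bond character. C12-C5 and C6-C1, drawn double in the reactant, become bonds of the new ring.

What stands at the end? The new ring is a benzene ring with the furan ring on C12, and the partner is now ethane, with the former H3 on C13 and the former H8 on C2. The furan ring itself shows no change as drawn, and its link to C12 stays single.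

Counted from the separated molecules: electronic energies, gas phase, geometries from B3LYP-D3(BJ)/def2-SVP throughout.

The barrier of this step: 27.9 kcal/mol at B3LYP/def2-SVP; 22.9 kcal/mol at B3LYP-D3(BJ)/def2-SVP; the move, -5.0 kcal/mol.

Of its class 33 steps are computed alike: for them that move has a median of -8.2 kcal/mol, and eight of ten lie between -10.6 kcal/mol and -5.1 kcal/mol: this step lies over the upper end of that span.

The barrier at B3LYP/def2-SVP with the class's median added came within 3.1 kcal/mol of the barrier at B3LYP-D3(BJ)/def2-SVP in eight of ten or more of these steps: allow for as much on a next step of the class.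

For this step the sum did not come within the allowance: 19.7 kcal/mol, 3.2 kcal/mol from its barrier at B3LYP-D3(BJ)/def2-SVP; with nothing added the two barriers lie 5.0 kcal/mol apart; this step is itself among the 33 steps counted. With the geometries unchanged, a better level, ωB97M-V/def2-TZVP, gives this step a barrier of 34.2 kcal/mol.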